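The forecaster saw the drawn structures, the bonds that change, the level and the medium, and nothing of what the calculation gave: no energy, no length, no bond order. The step in question runs `CCC[C:4](=O)[O:1]/[C:5](C)=[N:9]/CC>>CCC[C:4](=O)[N:9](CC)[C:5](C)=[O:1]`. The step drawn here, read from left to right, is a Mumm rearrangement.

Start with the left side. C4 carries a propyl chain and a carbonyl oxygen, and its third link is to O1. O1 leads on to C5, which bears a methyl group and a double bond to N9, and N9 bears an ethyl group. On the right side, N9 is bonded to C4, to C5 and to the ethyl group, and C5 bears the methyl group and a double bond to O1. Neither side carries a ring or a formal charge. Reading across the arrow, N9-C4 forms and O1-C4 breaks, so the acyl group moves from oxygen to nitrogen. C5-O1 rises to a double bond and C5-N9 drops to a single bond.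

The forecaster pictured N9 attacking C4 in a cyclic transition state. It reasoned that the new bond would form as the old one broke. The forecaster expected a distorted tetrahedral geometry at C4, with each of the two bonds partly changed. It argued that the acyl group had to stay bonded to both heteroatoms during the shift, and it concluded that the transition state would be central. The forecaster judged the barrier from a concerted shift with no catalyst to help it. It guessed one value for that barrier and one length for each of the two bonds.

Now to the calculation. Before any energy is quoted, unless the sentence names something else, read every energy as electronic energy at ωB97M-V/def2-TZVP on geometries from B3LYP-D3(BJ)/def2-SVP in the gas phase and every barrier as measured from the reactant at its lowest located minimum.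

How high is the climb? The calculation gives a barrier that comes to 19.6 kcal/mol above the reactant at its lowest located minimum, in electronic energy at ωB97M-V/def2-TZVP//B3LYP-D3(BJ)/def2-SVP in the gas phase. The blind forecast of 30.0 kcal/mol for the barrier in electronic energy above the reactant at its lowest located minimum at ωB97M-V/def2-TZVP//B3LYP-D3(BJ)/def2-SVP in the gas phase turned out 10.4 kcal/mol too high. Across the whole step, the computed path comes to a reaction energy of -16.0 kcal/mol between the reactant and the product, each at its lowest located minimum, in electronic energy at ωB97M-V/def2-TZVP//B3LYP-D3(BJ)/def2-SVP in the gas phase.

Next come the two bonds that a chemist would draw with curly arrows. The new bond shows N9-C4 measuring 1.89 Å at the transition state and N9-C4 measuring 1.42 Å at the product end of the path. The blind forecast of 1.90 Å for N9-C4 at the transition state turned out 0.01 Å too long, which counts as a hit. The old bond shows O1-C4 measuring 1.39 Å at the reactant end of the path and O1-C4 measuring 1.75 Å at the transition state. The forecast of 1.80 Å for O1-C4 turned out 0.05 Å too long, which counts as a hit.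

Lengths tell only part of what is happening to these atoms, so the next question is how much bonding is left at the top of the climb. The bond orders are of Wiberg's kind, in the IAO basis and the charges are IAO charges, at B3LYP-D3(BJ)/def2-SVP. The acyl carbon's two links show an N9-C4 bond order of 0.43 at the transition state and an O1-C4 bond order of 0.49. The two links at C5 show a C5-O1 bond order of 1.28 and a C5-N9 bond order of 1.56.

The charges come next, each atom taken from the start of the path to the saddle point. The leaving oxygen has O1 with a charge of -0.34 e at the reactant end of the path and O1 with a charge of -0.44 e at the transition state. The nitrogen end has N9 with a charge of -0.34 e at the reactant end of the path and N9 with a charge of -0.28 e at the transition state. The acyl carbon has C4 with a charge of 0.54 e at the reactant end of the path and C4 with a charge of 0.50 e at the transition state.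

That leaves the question of how far along the path the saddle point sits. N9-C4 has made 40% of its change in bond order, and O1-C4 has made 49% of its change in bond order. The two forming and breaking bonds have made 44% of their change in bond order on average, with a synchronicity of 0.89 at the transition state. On the look of the saddle point, the blind forecast that the transition state would be central holds: this is a central transition state.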